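`N[C:3](C/[CH:2]=[CH:1]\N)=[O:4]`

You want the links between C3 and C2, C1 and O4, C1 and C2, and C3 and O4: what becomes of each of them in `N[C:3](C/[CH:2]=[CH:1]\N)=[O:4]>>N[C@@:3]12C[C@@H:2]1[C@H:1](N)[O:4]2`? A class here gathers steps in which the same bonds change; in this step a carbon-carbon bond forms, a carbon-oxygen bond forms, a carbon-carbon double bond becomes a single bond and a carbon-oxygen double bond becomes a single bond; its fellow members are steps that start from one molecule, from a public data set, recomputed here. The sorting looks at the changing bonds and at which of them share an atom, at nothing beyond in the molecule; the members hold up to 9 non-hydrogen atoms.

What do you have on the left? It is one open chain of four carbons. At one end stands C3, a carbonyl carbon that carries an amino group and the doubly bonded O4: a primary amide. A methylene group links C3 to C2. C2 bears one hydrogen and is double-bonded to C1, and C1 bears one hydrogen and another amino group. As drawn, that amino group and the methylene group stand on the same side of the C1-C2 double bond.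

Where do the new bonds go? C3-C2 forms across the methylene group, and C1-O4 forms between the alkene end and the carbonyl oxygen. C1-C2 drops to a single bond, and C3-O4 drops to a single bond.

What is new on the right? Two rings share the C3-C2 bond: a three-membered carbon ring of C3, C2 and the methylene carbon, and a four-membered ring of C3, C2, C1 and O4. C3 now bears its amino group, O4, the methylene group and C2, all by single bonds. O4 is an ether oxygen between C1 and C3, and C1 holds its amino group, a hydrogen, O4 and C2.

Both barriers are electronic energies in the gas phase, counted from the minimum at the reactant end of the path, on geometries from B3LYP-D3(BJ)/def2-SVP. +0.4 kcal/mol: by so much this step's barrier moves from B3LYP/def2-SVP, 72.4 kcal/mol, to B3LYP-D3(BJ)/def2-SVP, 72.8 kcal/mol. In its class, 118 steps computed alike, the same change comes to -0.4 kcal/mol in the median and to between -0.9 kcal/mol and +0.4 kcal/mol in eight of ten: this step lies at the upper edge of that span. The class's median move is small, -0.4 kcal/mol, so it is the allowance that counts; what carries over to a next step computed alike is the barrier at B3LYP/def2-SVP plus the class's median, with an allowance of 0.8 kcal/mol, as an estimate of the barrier at B3LYP-D3(BJ)/def2-SVP: in the class itself that held for eight of ten or more of the steps. This step's own barriers, 72.4 kcal/mol at B3LYP/def2-SVP and 72.8 kcal/mol at B3LYP-D3(BJ)/def2-SVP, differ by 0.4 kcal/mol; once the median is added the distance is 0.8 kcal/mol (the sum: 72.0 kcal/mol): within the allowance; on this step the median added makes the miss larger, not smaller. This step is itself among the 118 steps counted.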